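Groups at the reacting atoms come first, read straight off the drawn reaction: `O=[C:5]=[CH2:4].CS[C:6]#[C:2]C>>CS[C:6]1=[C:2](C)[CH2:4][C:5]1=O`. The step drawn here, read from left to right, is a [2+2] cycloaddition of a ketene with an alkyne to a cyclobutenone.

The ketene `O=[C:5]=[CH2:4]` brings two reacting carbons. C4 is its methylene end, carrying two hydrogens and a double bond to C5. C5 is the central carbon: it has a double bond to C4 on one side, a double bond to the oxygen on the other, and no hydrogen.

The alkyne `CS[C:6]#[C:2]C` brings the triple bond between C6 and C2, and neither of these carbons bears hydrogen. C6 carries the sulfur of a methylthio group, with the sulfur attached directly to the reacting carbon and its methyl group one atom further out. C2 carries a methyl group directly.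

Each partner therefore has two different ends, and the pairing has to be read from the labels. The methylene end C4 meets C2, the methyl-bearing carbon. The central ketene carbon C5 meets C6, the sulfur-bearing carbon.

Two bonds form: C4-C2 and C5-C6. Neither partner loses a bond outright. C4-C5 drops to a single bond, and C6-C2 goes from a triple bond to a double bond.

What is new in `CS[C:6]1=[C:2](C)[CH2:4][C:5]1=O` is a four-membered carbon ring, closed by those two new bonds. C5 is now a ring ketone carbon, C4 a ring methylene, and the ring double bond carries the methylthio group on C6 and the methyl group on C2.

Barriers from the separated molecules, in electronic energy, in the gas phase, on geometries optimised at B3LYP-D3(BJ)/def2-SVP. +6.9 kcal/mol: by so much this step's barrier moves from B3LYP-D3(BJ)/def2-SVP, 19.1 kcal/mol, to ωB97M-V/def2-TZVP, 26.0 kcal/mol. That move has a median of +6.8 kcal/mol in its class (65 steps computed alike) and runs from +5.8 kcal/mol to +8.1 kcal/mol in eight of ten: this step lies inside that span. A next step of this class computed alike: its barrier at B3LYP-D3(BJ)/def2-SVP plus the class's median, give or take 1.3 kcal/mol, is what to expect at ωB97M-V/def2-TZVP: it held in eight of ten or more of these steps. This step's own sum, 25.9 kcal/mol, misses its barrier at ωB97M-V/def2-TZVP by 0.1 kcal/mol: within the allowance; with nothing added the two barriers lie 6.9 kcal/mol apart; this step is itself among the 65 steps counted.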